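In the reaction `C/[CH:8]=[CH:2]\N.[H]/N=[CH:3]\[NH2:4]>>[H]/N=[CH:3]\[C@H:2](N)[C@H:8](C)[NH2:4]`, C2 carries an amino group and C8 a methyl group, the two carbons joined by a double bond; in the other molecule C3 carries an imine nitrogen and the amino nitrogen N4. The steps of one class all share one pattern of changing bonds between the same elements; in this step a carbon-carbon bond forms, a carbon-nitrogen bond forms, a carbon-nitrogen bond breaks and a carbon-carbon double bond becomes a single bond; the members are steps that start from two molecules, taken from a public data set and computed anew. In the steps of one class the same bonds change and the same ones share an atom; the members have at most 10 non-hydrogen atoms. The molecule holding C2 and C8 is an enamine, drawn with its methyl and amino groups on the same side of the double bond, and each of these two carbons bears one hydrogen. The other molecule is formamidine, in which C3 bears one hydrogen and the imine nitrogen bears one hydrogen as well. C2-C3 forms, joining the amino-bearing carbon of the enamine to the amidine carbon. C8-N4 forms, joining the methyl-bearing carbon to the amino nitrogen of formamidine. N4-C3 breaks, parting that nitrogen from the amidine carbon. C2-C8 drops to a single bond. At the saddle point the reacting atoms C2, C3, N4 and C8 form a ring of four atoms. The product is an open chain with C2 and C8 between C3 and N4. In it C3 is an imine carbon bonded to C2, C2 bears the original amino group, and C8 bears the methyl group and N4. C2 and C8 are new stereocentres, each drawn with a defined configuration. In this class two molecules meet at the saddle point; its barriers here are measured from the separated molecules, at B3LYP-D3(BJ)/def2-SVP, on that level's own geometries and harmonic frequencies, each gas ideal at 1 atm, 298.15 K. From electronic to Gibbs free energy a barrier adds three changes: zero-point energy, thermal enthalpy, and entropy times minus the temperature. In electronic energy the barrier is 61.6 kcal/mol, in free energy 75.9 kcal/mol: this step's correction comes to +14.3 kcal/mol. Taken alone the entropy term amounts to +14.1 kcal/mol; joining two freely moving molecules into one unit at the saddle point trades translation and rotation for vibration. Counted over 210 of the class's steps, the correction has a median of +14.1 kcal/mol; the middle four fifths reach from +12.6 kcal/mol to +15.5 kcal/mol; the step told here lies inside that range. With only the electronic barrier of a further step in hand: add 14.1 kcal/mol, keep 1.5 kcal/mol as margin; at least four of five counted steps lay inside. Checked on this step itself: 75.7 kcal/mol from the rule, 75.9 kcal/mol from the calculation, a distance of 0.2 kcal/mol, inside the margin.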